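The diene `[CH2:7]=[CH:5][C:3](=[CH2:8])C#N` carries a cyano group on C3, an inner carbon of its four-carbon chain, while both ends, C7 and C8, are plain methylene groups. Its partner `C=CC(=O)[CH:9]=[CH2:4]` is a ketone with two vinyl arms, and the arm made of C9 and C4 reacts, with C9 bonded directly to the carbonyl carbon. As drawn, C7-C9 forms and C8-C4 forms, which closes the cyclohexene ring of `C=CC(=O)[C@@H:9]1[CH2:7][CH:5]=[C:3](C#N)[CH2:8][CH2:4]1`. Within that ring C7-C5, C3-C8 and C9-C4 drop to single bonds while C5-C3 rises to a double bond, still next to the cyano group, and the second vinyl arm stays untouched on the carbonyl carbon. The transition state treated here is the endo one, with the ketone's carbonyl group s-cis to the reacting C9-C4 double bond, and its reacting atoms make a ring of six.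

The forecaster reasoned that the cyano group and the ketone both pull electrons, so that neither partner would offer a raised occupied orbital to the other's lowered empty one. It reasoned that this mismatch should push the barrier above that of a typical activated cycloaddition of this kind. The forecaster thought the unsubstituted ends of the diene would keep it reactive all the same. For the reaction energy it expected the usual large release from turning two pi bonds into two sigma bonds. This release should be trimmed by the conjugation lost on both partners, and the forecaster thought that the ring double bond beside the cyano group would recover part of it.

A convention is needed for the energies: barriers are counted from the separated molecules; unless something else is named they are given in electronic energy, in the gas phase, at ωB97M-V/def2-TZVP//B3LYP-D3(BJ)/def2-SVP. On these terms the saddle point has a barrier in electronic energy above the separated molecules at ωB97M-V/def2-TZVP//B3LYP-D3(BJ)/def2-SVP in the gas phase that comes to 14.3 kcal/mol. The blind forecast of 22.0 kcal/mol for the barrier in electronic energy above the separated molecules at ωB97M-V/def2-TZVP//B3LYP-D3(BJ)/def2-SVP in the gas phase lies 7.7 kcal/mol over the calculated value. For the product side the calculation finds a reaction energy of -49.2 kcal/mol in electronic energy between the separate, relaxed molecules of the two sides at ωB97M-V/def2-TZVP//B3LYP-D3(BJ)/def2-SVP in the gas phase. As to this second quantity, the blind forecast of -40.0 kcal/mol for the reaction energy in electronic energy between the separate, relaxed molecules of the two sides at ωB97M-V/def2-TZVP//B3LYP-D3(BJ)/def2-SVP in the gas phase lies 9.2 kcal/mol over the calculated value.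

The same saddle point can also be referred to another starting point. The two partners form a complex, and counting from it gives a barrier in electronic energy above the complex of the two partners at ωB97M-V/def2-TZVP//B3LYP-D3(BJ)/def2-SVP in the gas phase that comes to 15.0 kcal/mol. At the level of the geometries themselves, counted from the complex of the two partners the barrier in electronic energy at B3LYP-D3(BJ)/def2-SVP in the gas phase is 2.6 kcal/mol higher than counted from the separated molecules. Keep basis-set superposition in mind: with a double-zeta basis, partners that sit close use each other's basis functions, so the complex and the saddle point both come out a few kcal/mol too low relative to the separated molecules.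

The level of theory is the next variable. Keeping the structures of the saddle point and of the minima on both sides as B3LYP-D3(BJ)/def2-SVP gave them, the barrier in electronic energy above the separated molecules in the gas phase is 6.8 kcal/mol at B3LYP-D3(BJ)/def2-SVP, 5.1 kcal/mol at PBE0-D3(BJ)/def2-SVP, 7.6 kcal/mol at PBE0-D3(BJ)/def2-TZVP, 11.4 kcal/mol at ωB97X-D/def2-SVP and 14.3 kcal/mol at ωB97M-V/def2-TZVP. Continuum solvent comes last. For the polar medium, going from the gas phase to the SMD (solvation model based on density) continuum model of acetonitrile at B3LYP-D3(BJ)/def2-SVP, in electronic energy, lowers the barrier, counted from the separated molecules, by 2.2 kcal/mol. For the other medium, going from the gas phase to the SMD (solvation model based on density) continuum model of toluene at B3LYP-D3(BJ)/def2-SVP, in electronic energy, moves the barrier, counted from the separated molecules, by 0.6 kcal/mol, which counts as about the same.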